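In `O=C(C(F)(F)F)[C:5](/[CH:9]=[CH:1]/COC[CH:8]=[CH2:2])=[CH2:6]>>O=C(C(F)(F)F)[C:5]1=[CH:9][C@@H:1]2COC[C@H:8]2[CH2:2][CH2:6]1` the new bonds to be made are C1-C8 and C6-C2, and on the side of bonds to be broken, C1-C9, C5-C6 and C8-C2 each drops to a single bond. As drawn, from left to right, this step is an intramolecular Diels-Alder reaction. The reactant is an open chain with two separate carbon-carbon double-bond units. Its conjugated diene runs through C6, C5, C9 and C1. C6 is a methylene end, and C5 bears a carbonyl carbon that carries a trifluoromethyl group. C1, at the other end of the diene, bears one hydrogen. From C1 a methylene group leads to an ether oxygen, and a second methylene group leads from that oxygen to C8. C8 and C2 make up the terminal alkene: C8 bears one hydrogen, and C2 is a methylene end. On the product side, C9-C5 rises to a double bond, the one carbon-carbon double bond of the product. C5, C9, C1, C8, C2 and C6 make up a six-membered carbocycle. The new bond C1-C8 is shared with a five-membered ring, which holds the ether oxygen and its two methylene groups. C1 and C8 are drawn as stereocentres, each bearing one hydrogen. C2 and C6 are ring methylene groups joined by their new bond, and C5 is a ring alkene carbon bearing the carbonyl group. A reaction energy is the difference between the reactant and the product, each at its lowest located minimum; all energies are electronic energies in the gas phase; one set of geometries, optimised at B3LYP-D3(BJ)/def2-SVP, serves both levels. At M06-2X/def2-TZVP this step's reaction energy is -38.7 kcal/mol; at ωB97M-V/def2-TZVP it is -41.6 kcal/mol: a shift of -2.9 kcal/mol. For this class (360 counted steps), the median shift is -3.2 kcal/mol, with eight of ten between -4.0 kcal/mol and -2.5 kcal/mol; this step is among those counted and lies inside that span. For a further step of this class, its reaction energy at M06-2X/def2-TZVP less 3.2 kcal/mol stands for the one at ωB97M-V/def2-TZVP, give or take 0.8 kcal/mol (how far the span above reaches from its median); that margin is on the change of level alone. This step by the rule: -38.7 kcal/mol less 3.2 kcal/mol comes to -41.9 kcal/mol, against -41.6 kcal/mol at ωB97M-V/def2-TZVP; 0.3 kcal/mol apart, inside the margin.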